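For `C1COC(S[C:3]([O:9][CH2:1][CH:8]=[CH2:6])=[S:4])O1>>C1COC(S[C:3](=[O:9])[S:4][CH2:6][CH:8]=[CH2:1])O1`, the bonds to account for are S4-C6, which forms, and O9-C1, which breaks. The step drawn here, read from left to right, is a [3,3] rearrangement of an O-allylic thiono compound to the S-allylic thiolo compound, drawn as one step. Left side: the reactant `[CH2:6]=[CH:8][CH2:1][O:9][C:3](=[S:4])SC1OCCO1` is built around C3, which has three neighbours, namely S4 through a double bond, O9 through a single bond, and an unlabelled sulfur through a single bond. That unlabelled sulfur leads on to a five-membered ring, attached at the ring carbon lying between the ring's two oxygens. O9 carries the allylic chain. Reading along it from O9: C1 is a methylene carbon with two hydrogens, C8 carries one hydrogen, and C6 is the methylene end of the double bond C8-C6. Right side: in the product `[CH2:1]=[CH:8][CH2:6][S:4][C:3](=[O:9])SC1OCCO1`, the chain hangs on S4 through C6, and C1 is the methylene end of the chain. Note for later, the chain is attached by its opposite end. Along the chain, C1-C8 rises to a double bond and C8-C6 drops to a single bond. At the centre, C3-O9 rises to a double bond and S4-C3 drops to a single bond. A reaction energy is the difference between the reactant and the product, each at its lowest located minimum; the energies are electronic, in the gas phase; one set of geometries, optimised at B3LYP-D3(BJ)/def2-SVP, serves both levels. For this step the calculation gives a reaction energy of -13.5 kcal/mol at B3LYP-D3(BJ)/def2-SVP and of -15.8 kcal/mol at B3LYP-D3(BJ)/def2-TZVP: the reaction energy shifts by -2.3 kcal/mol. For this class (367 counted steps), the median shift is -2.3 kcal/mol and eight of ten fall between -2.7 kcal/mol and -1.8 kcal/mol; this step is among those counted and lies inside that span. Given a further step of the class, the estimate of the reaction energy at B3LYP-D3(BJ)/def2-TZVP is the value at B3LYP-D3(BJ)/def2-SVP less 2.3 kcal/mol, usually to within 0.5 kcal/mol, as far as that span reaches from the median; that margin is on the change of level alone. On this step -13.5 kcal/mol less 2.3 kcal/mol gives -15.8 kcal/mol, which is the value computed at B3LYP-D3(BJ)/def2-TZVP to the tenth; the rule aside, 2.3 kcal/mol separates the value at B3LYP-D3(BJ)/def2-SVP from the value at B3LYP-D3(BJ)/def2-TZVP.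

How often such an estimate holds was counted on some computed cases of the class; for further cases it may hold less often.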